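The bonds to make and break are labelled in `CC[S:3]([CH2:7][CH3:1])=[N:9]C(=O)c1cccc(F)c1>>[CH2:1]=[CH2:7].CC[S:3][NH:9]C(=O)c1cccc(F)c1`: H1-N9 forms, while H1-C1 and C7-S3 break. As drawn, from left to right, this step is a syn elimination of a sulfilimine over five centres, the nitrogen taking the beta hydrogen, giving an alkene and a sulfenamide.

The starting material `CC[S:3]([CH2:7][CH3:1])=[N:9]C(=O)c1cccc(F)c1` has sulfur S3 at its centre, carrying two ethyl groups and a double bond to N9. One of these ethyl groups is the reacting one: its methylene carbon C7 is bonded to S3, and its methyl carbon C1 holds H1. N9 has no hydrogen in this molecule. Besides S3, its one neighbour is the carbonyl carbon of a benzoyl group, and the benzene ring of that group has a fluorine meta to the carbonyl. Every atom is drawn without a formal charge. Traced through the bonds of the reactant, the reacting atoms form a chain: N9 is joined to S3, S3 to C7, C7 to C1 and C1 to H1.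

C1-C7 rises to a double bond, and these two carbons depart as ethene, `[CH2:1]=[CH2:7]`. What is new in the sulfenamide `CC[S:3][NH:9]C(=O)c1cccc(F)c1` is the N-H bond and a single link between sulfur and nitrogen where the reactant has a double one. N9 now bears three neighbours: S3, the carbonyl carbon and the former H1. S3 now bears two: its ethyl group and N9.

Both barriers are electronic energies in the gas phase, counted from the reactant at its lowest located minimum, on geometries from B3LYP-D3(BJ)/def2-SVP. +10.2 kcal/mol: by so much this step's barrier moves from B3LYP-D3(BJ)/def2-SVP, 26.2 kcal/mol, to ωB97M-V/def2-TZVP, 36.4 kcal/mol. The moves of 95 steps computed alike in its class have the median +11.3 kcal/mol; the middle eight tenths reach from +9.9 kcal/mol to +12.2 kcal/mol: this step lies inside that span. The barrier at ωB97M-V/def2-TZVP of a next step computed alike is estimated by its barrier at B3LYP-D3(BJ)/def2-SVP with the class's median added, give or take 1.4 kcal/mol: eight of ten or more of the counted steps lay inside. Left as they are, this step's two barriers are 10.2 kcal/mol apart; the sum comes to 37.5 kcal/mol with the median, 1.1 kcal/mol away: within the allowance. The 95 steps counted include this step.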